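The forecaster could see the two drawn structures, the atom labels and the bonds that change. It could see no energy, no length and no bond order from the calculation. The open chain is `C/[N:9]=[N:4]/[C:2](O)=[CH2:6]` and the product is `C[N:9]1[N:4]=[C:2](O)[CH2:6]1`.

What do the drawings alone say? C6 is the methylene end of the chain, and C2 next to it bears the hydroxyl group. N9 bears the methyl group and is tied through N4 to C2. C6-N9 forms, so the chain C6, C2, N4, N9 closes on itself. C2-C6 drops to a single bond. C2-N4 rises to a double bond. N4-N9 drops to a single bond. The product is a ring of four atoms.

What did the forecaster make of this? The forecaster pictured the step as an electrocyclic closure of the conjugated chain, with the end groups expected to rotate in the same sense. The forecaster reasoned that the open chain would give up its conjugation on closing. The forecaster thought that the product would lie well above the reactant. It reasoned that the transition state should therefore look like the product, with the new bond expected to be well on its way to its final length. The forecaster judged that the hydroxyl group on C2 would give only a small polar assist. The forecaster assumed that the all-carbon parent closes over a large barrier, and it reasoned that two nitrogens in the chain would not bring this down much.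

How close are the two ends at the saddle point? The optimised structure, which has a single imaginary frequency of 537i cm-1, shows C6-N9 at 2.08 Å at the transition state. On that distance, the forecast of 2.05 Å for C6-N9 came out 0.03 Å too short, which counts as a hit. For scale, the closed ring has C6-N9 at 1.49 Å at the product end of the path.

How high is the climb? A convention comes before any energy: energies are given in electronic energy at ωB97M-V/def2-TZVP//B3LYP-D3(BJ)/def2-SVP in the gas phase, unless something else is named, and a barrier is counted from the minimum at the reactant end of the path. The spread among the methods is this: on the geometries optimised at B3LYP-D3(BJ)/def2-SVP, the saddle point's and those of the minima on both sides, the barrier in electronic energy above the minimum at the reactant end of the path in the gas phase comes to 38.5 kcal/mol at B3LYP-D3(BJ)/def2-SVP, 41.1 kcal/mol at M06-2X/def2-TZVP and 39.6 kcal/mol at ωB97M-V/def2-TZVP. The value to be judged is a barrier in electronic energy above the minimum at the reactant end of the path at ωB97M-V/def2-TZVP//B3LYP-D3(BJ)/def2-SVP in the gas phase that comes to 39.6 kcal/mol. The blind forecast of 45.0 kcal/mol for the barrier in electronic energy above the minimum at the reactant end of the path at ωB97M-V/def2-TZVP//B3LYP-D3(BJ)/def2-SVP in the gas phase came out 5.4 kcal/mol too high. The closed ring then stands at a reaction energy in electronic energy between the minima at the two ends of the path at ωB97M-V/def2-TZVP//B3LYP-D3(BJ)/def2-SVP in the gas phase that comes to 2.4 kcal/mol. At this level and between these minima, the product lies less far above the reactant than the forecaster expected.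

How far have the bonds come at the top? One definition is needed here: by bond order is meant the Wiberg bond order in the IAO basis, by charge the IAO charge, at B3LYP-D3(BJ)/def2-SVP. In the calculation the path runs in one stage. The saddle point carries a C6-N9 bond order of 0.61 at the transition state, and C6-N9 has covered 58% of the way to its product bond order. The other three bonds of the reacting ring show a C2-C6 bond order of 1.26, a C2-N4 bond order of 1.48 and an N4-N9 bond order of 1.32. As to where the saddle point lies along the path, the blind forecast that the transition state would be late does not hold: the transition state is central.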